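Where along its path does the saddle point of this step lie, and does the step go with the others of its class?

Begin with the ring of atoms in which the bonds change at the saddle point, and to find it, take the reaction as drawn: `CO[B:9](OC)[CH2:6]/[CH:8]=[CH:4]/Cl.C=C[CH:3]=[O:2]>>C=C[C@@H:3]([C@H:4](Cl)[CH:8]=[CH2:6])[O:2][B:9](OC)OC`. As drawn, from left to right, this step is an allylboration of an aldehyde.

Take the two partners one at a time. The boron compound `CO[B:9]([CH2:6]/[CH:8]=[CH:4]/Cl)OC` has B9 bearing two methoxy groups and a three-carbon chain. That chain runs from the methylene carbon C6, bonded to boron, to C8, and C8 is joined by a double bond to C4. C4 carries a chlorine atom and one hydrogen, and as drawn the chlorine stands trans to C6 across that double bond. The aldehyde `C=C[CH:3]=[O:2]` has its carbonyl carbon C3 doubly bonded to O2. C3 also carries one hydrogen and a vinyl group, and that vinyl group comes through the step as drawn.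

Now walk round the atoms: B9 to C6, C6 to C8, C8 to C4, C4 to C3, C3 to O2, and O2 back to B9. At the saddle point these six reacting atoms form a ring, and its shape is a chair. Two of the links are new: C4-C3 forms between the chlorine-bearing carbon and the aldehyde carbon, and B9-O2 forms between boron and the aldehyde oxygen. One link goes: C6-B9 breaks. The other three remain and change their order: C8-C6 rises to a double bond, C4-C8 drops to a single bond, and O2-C3 drops to a single bond.

Read the result off the product `[CH2:6]=[CH:8][C@@H:4](Cl)[C@H:3](C=C)[O:2][B:9](OC)OC`. C3 bears O2, the vinyl group of the aldehyde, one hydrogen and C4. C4 bears the chlorine, one hydrogen and C8, and C8 with C6 makes up a second vinyl group. Both C3 and C4 are stereocentres as drawn, and they are neighbours. O2 is bonded to B9, and boron now carries three oxygen atoms and no carbon.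

A bond's progress is the share made of its change in Wiberg bond order from end to end of the path; the energies, electronic, in the gas phase, at B3LYP-D3(BJ)/def2-SVP, count from the complex of the two partners. This step's barrier is 9.9 kcal/mol and its reaction energy -30.0 kcal/mol. The saddle point in numbers: C4-C3 2.20 Å (bond order 0.35), B9-O2 1.51 Å (bond order 0.75) and C6-B9 1.82 Å (bond order 0.56). There the three forming and breaking bonds have come 48% of their way on the mean; in its class, 67 steps computed alike, the median is 38% and eight of ten lie between 29% and 45%: this step lies over the upper end of that span. Cut in two at their median reaction energy, -36.4 kcal/mol, these steps part so: the more downhill half has its saddle points at a median of 34%, the other half at 43%: in this class the bonds have come less far at the saddle points of the more downhill steps; this step is of the less downhill half. Three classes computed alike, in the order of their median reaction energies, each with that median and with the median of how far the bonds have come at its saddle points: this step's class, 67 steps: -36.4 kcal/mol, 38%; a loss of carbon dioxide from a beta-lactone ([2+2] cycloreversion to an alkene), 142 steps: -14.7 kcal/mol, 59%; a 1,5-electrocyclisation of a vinyldiazo compound to a 3H-pyrazole, 58 steps: -2.4 kcal/mol, 41%. Eight of ten or more of the steps of this step's class keep within 9 points of its median; allow for as much on a next step of the class; less far the more downhill that next step is. At the more reliable ωB97M-V/def2-TZVP the median reaction energy for the 1,5-electrocyclisation of a vinyldiazo compound to a 3H-pyrazole would be about -9 kcal/mol in place of -2.4 kcal/mol.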